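`CC(=O)c1ccc([C:4](/[CH:2]=[CH:3]\[O:6][C:9](C)=O)=[O:1])cc1>>CC(=O)c1ccc(/[C:4](=[CH:2]/[CH:3]=[O:6])[O:1][C:9](C)=O)cc1`

`C[C:9](=O)[O:6]/[CH:3]=[CH:2]\[C:4](c1ccccn1)=[O:1]>>C[C:9](=O)[O:1]/[C:4](c1ccccn1)=[CH:2]\[CH:3]=[O:6]`

One class holds both reactions shown: taken from left to right as drawn, either one is a 1,5-shift of an acyl group between the two oxygens of an enol ester of a 1,3-dicarbonyl compound.

Same in both reactions: a chain of five atoms, O1, C4, C2, C3, O6, plus an acetyl group with its carbonyl carbon labelled C9. One account of the bonds covers the 4-acetylphenyl member and the 2-pyridyl member alike. Left-hand side, each member: a ketone with O1 double-bonded to C4, a double bond between C2 and C3, and the acetyl group on O6 as an enol ester, with C3 as the enol carbon. Right-hand side, each member: an aldehyde with O6 double-bonded to C3, a double bond between C4 and C2, and the acetyl group on O1 as an enol ester, with C4 as the enol carbon. The new bond is O1-C9, and O6-C9 is lost. C4-C2 rises to a double bond, and so does C3-O6. O1-C4 drops to a single bond, and so does C2-C3.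

The one group that differs is the ring bonded to C4, an atom whose bonds change, and it stands on C4 on both sides. The 4-acetylphenyl member has a benzene ring there, with an acetyl group of its own on the ring carbon opposite the one bonded to C4; that acetyl group is further off and carries no label. The 2-pyridyl member has a pyridine ring there, bonded to C4 through the ring carbon next to the ring nitrogen.

The reaction energies compared come from the single level B3LYP-D3(BJ)/def2-SVP, for the gas phase; both reaction energies are defined alike: the difference between the reactant and the product, each at its lowest located minimum, with the left-hand side subtracted; which member has the lower, that is the more negative, reaction energy is said only for differences above 1.0 kcal/mol; neither kind of energy has structures of its own: structures and harmonic frequencies are those of B3LYP-D3(BJ)/def2-SVP; the conditions behind a free energy are an ideal gas at 1 atm for each molecule, and 298.15 K. In electronic energy the reaction energy of the 4-acetylphenyl member is 1.1 kcal/mol and that of the 2-pyridyl member 2.0 kcal/mol; the two differ by 0.9 kcal/mol: too close to call. Taken in free energy, the reaction energy is 1.3 kcal/mol in the 4-acetylphenyl member's case and 2.5 kcal/mol in the 2-pyridyl member's; the two differ by 1.2 kcal/mol, with the 4-acetylphenyl member the lower. The difference, the 2-pyridyl member's reaction energy less the 4-acetylphenyl member's, is itself a reaction energy: that of a formal exchange, the 2-pyridyl member's reaction run forwards and the 4-acetylphenyl member's run backwards. The step from electronic energy to free energy changes the reaction energy of the 4-acetylphenyl member by +0.2 kcal/mol and that of the 2-pyridyl member by +0.5 kcal/mol; the difference was +0.9 kcal/mol and becomes +1.2 kcal/mol: a change of 0.3 kcal/mol. From 224 reactions of this class 294 pairs were formed and counted: 0.4 kcal/mol is the median size of a difference's change, 0.4 kcal/mol that of a reaction energy's shift; in eight pairs out of ten the change is 0.8 kcal/mol or less; of 76 pairs with a lower member in electronic energy, that member is still the lower in free energy in 54, the other one in none, and the call is too close in 22; the pairs counted for the class include this pair. On a further pair from this class, carry the difference in electronic energy over unchanged; eight times out of ten the difference in free energy lies within 0.8 kcal/mol of that; the ranking is kept in 54 of 76 ranked pairs; here the difference is no steadier than a single reaction energy, whose median shift is 0.4 kcal/mol against 0.4 kcal/mol; the 0.8 kcal/mol reflects how the differences scatter, not how accurate the harmonic treatment is. This pair: a change of 0.3 kcal/mol in the difference, within the 0.8 kcal/mol that covers eight pairs in ten; in electronic energy no lower member can be named, while in free energy the 4-acetylphenyl member lies lower.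

How often such an estimate holds was counted on some computed cases of the class; for further cases it may hold less often.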